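In `O=[C:9]([N:2]=[N+:6]=[N-:4])[CH2:5]Br>>[N:4]#[N:6].O=[C:9]=[N:2][CH2:5]Br`, the carbonyl carbon C9 bears the oxygen, the azide nitrogen N2 and the methylene carbon C5, and C5 bears a bromine atom. As drawn, from left to right, this step is a Curtius rearrangement. The reactant is bromoacetyl azide, an acyl azide whose chain of three nitrogens runs from N2 through N6 to N4. As drawn, N6 carries a formal positive charge and N4 a formal negative charge. The product side has two separate molecules, both drawn without formal charges. One is dinitrogen, formed from N4 and N6, with a triple bond between them. The other is bromomethyl isocyanate, in which N2 stands between C9 and C5. The new bond is C5-N2. The bonds C5-C9 and N2-N6 are lost. C9-N2 rises to a double bond. Electronic energies in the gas phase are used throughout; one set of geometries, optimised at B3LYP-D3(BJ)/def2-SVP, serves both levels; each reaction energy is taken between the separate, relaxed molecules of the two sides. The reaction energy of this step is -48.6 kcal/mol at B3LYP/def2-SVP, -45.8 kcal/mol at B3LYP-D3(BJ)/def2-SVP, a shift of +2.8 kcal/mol. Over 224 counted steps of this class, the median shift is +3.2 kcal/mol and eight of ten fall between +2.4 kcal/mol and +3.8 kcal/mol; this step, one of those counted, lies inside that span. Given a further step of the class, the estimate of the reaction energy at B3LYP-D3(BJ)/def2-SVP is the value at B3LYP/def2-SVP plus 3.2 kcal/mol, usually to within 0.8 kcal/mol, that span's farthest reach from its median; the margin tells how well the one level can stand in for the other in this class, not how accurate either is. For this step the rule yields -48.6 kcal/mol plus 3.2 kcal/mol, that is -45.4 kcal/mol; at B3LYP-D3(BJ)/def2-SVP the calculation gives -45.8 kcal/mol; 0.4 kcal/mol apart, inside the margin.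

How often such an estimate holds was counted on some computed cases of the class; for further cases it may hold less often.

This step's reaction energy is better taken from ωB97M-V/def2-TZVP, which on the same geometries gives -53.9 kcal/mol.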